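What could the forecaster see, and what was hidden from it? It saw the two drawn structures, `[H]/[N:9]=[CH:8]/[CH:2](NN)[OH:3]` and `NN[C:2](=[O:3])[CH2:8][NH2:9]`, the bonds that change, and the method to be used. It saw no energy, no length and no bond order.

The drawings themselves say this much. H3 sits on the hydroxyl oxygen O3 and ends on the imine nitrogen N9. H2 sits on C2, the carbon that also carries the hydrazino group, and ends on the neighbouring carbon C8. Two bonds break and two bonds form in the same step.

From the structures the forecaster expected a costly passage. It reasoned that a hydrogen moving between adjacent carbons would be forced into a tight three-centre arrangement. It thought that coupling this shift to the proton transfer would leave both hydrogens partly detached at the saddle point, with a loss of bonding there. The forecaster argued that the hydrazino group and the oxygen could ease the departure of H2 from C2, but that this help would only moderate the cost. For the geometry it pictured H2 bridging the two carbons, and it expected the hydrogen to stay somewhat closer to C2. The forecaster judged that both transfers would be roughly midway while the heavy atoms had only partly reorganised, and it guessed a central transition state.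

What has to be known to test this? The place of H2 comes up at once. In the reactant minimum the optimised structure has C2-H2 at 1.12 Å at the reactant end of the path. At the saddle point, where the reacting atoms form a ring of six atoms, the same bond appears as C2-H2 at 1.25 Å at the transition state. On the donor side, the forecast of 1.32 Å for C2-H2 came out 0.07 Å too long, which counts as a hit.

How close has H2 come to its new carbon? The computed geometry shows C8-H2 at 1.80 Å, against C8-H2 at 1.11 Å at the product end of the path. The blind forecast of 1.42 Å for C8-H2 at the transition state came out 0.38 Å too short.

And where is the other hydrogen at that moment? The saddle point has N9-H3 at 1.05 Å and O3-H3 at 1.83 Å.

Lengths alone do not tell how much of each bond remains, and a convention is needed for that: by bond order is meant the Wiberg bond order in the IAO basis, by charge the IAO charge, at B3LYP-D3(BJ)/def2-SVP. On the proton's side, O3-H3 has made 88% of its change in bond order at the transition state, and N9-H3 has made 84% of its change in bond order. On the side of H2, C2-H2 has made 30% of its change in bond order, and C8-H2 has made 19% of its change in bond order. Against the forecaster's guess that both transfers would be roughly midway, the proton has gone further than that and H2 less far. Which of the two hydrogens is the one moving at the top? The vibration that carries the molecule across has a single imaginary frequency of 425i cm-1; in it, C8-H2 makes up 46% of the stretching of the four forming and breaking bonds in the imaginary mode, and O3-H3 makes up 40% of the stretching of the four forming and breaking bonds in the imaginary mode. As for the sequence, along the path O3-H3 changes before C2-H2, and along the path the bonds change in one stage.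

Where does that put the saddle point as a whole? In the calculation, on average the four forming and breaking bonds stand at 55% of their change in bond order at the transition state. Regarding its position, the blind forecast that the transition state would be central holds: the saddle point is central.

What remains is the height, and an energy needs its terms stated: energies are given in electronic energy at ωB97M-V/def2-TZVP//B3LYP-D3(BJ)/def2-SVP in the gas phase, unless something else is named, and a barrier is counted from the minimum at the reactant end of the path. Between the two minima the calculation finds a -23.1 kcal/mol reaction energy in electronic energy between the minima at the two ends of the path at ωB97M-V/def2-TZVP//B3LYP-D3(BJ)/def2-SVP in the gas phase. The climb to the six-membered saddle point comes out as a 34.3 kcal/mol barrier in electronic energy above the minimum at the reactant end of the path at ωB97M-V/def2-TZVP//B3LYP-D3(BJ)/def2-SVP in the gas phase. For this quantity, the blind forecast of 52.0 kcal/mol for the barrier in electronic energy above the minimum at the reactant end of the path at ωB97M-V/def2-TZVP//B3LYP-D3(BJ)/def2-SVP in the gas phase came out 17.7 kcal/mol too high.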